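Here is today's problem. Take the reaction `C[C:5](C)=[CH2:9].N=[C:4]=[N:6][NH:2]N>>[H]/N=[C:4](\[N:6]=[N:2]\N)[C:5](C)(C)[CH3:9]`, in which two molecules join to give a single product. How high is the barrier, and what kind of transition state does the step have? The level is B3LYP-D3/TZVP in the gas phase and the energies are given in electronic energy, unless something else is named; a barrier is counted from the separate reactants, each as the data set optimised it on its own. The energies are the RGD1 data set's own, at B3LYP-D3/TZVP; the set assigned the saddle point to this reaction with a trained classifier and reports no path followed from it at a DFT level; bond orders and charges are ours, at B3LYP-D3(BJ)/def2-SVP on the data set's geometries.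

Now the solution, and you begin with the drawings. What do you see on the reactant side? One partner is `C[C:5](C)=[CH2:9]`, an alkene whose carbon C5 carries two methyl groups and is doubly bonded to the methylene carbon C9. The other is `N=[C:4]=[N:6][NH:2]N`, where C4 sits between two nitrogens with a double bond to each, N6 is singly bonded to N2, and N2 carries H2 and an amino group.

Next, hold the product `[H]/N=[C:4](\[N:6]=[N:2]\N)[C:5](C)(C)[CH3:9]` beside them. Which bonds differ? C5-C4 forms, and C9-H2 forms. N2-H2 breaks. Around these, C5-C9 drops to a single bond, C4-N6 drops to a single bond, and N6-N2 rises to a double bond. Count the atoms involved: H2, N2, N6, C4, C5, C9. They close a ring of six atoms at the saddle point, so the hydrogen shift and the carbon-carbon bond belong to a single step.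

What does that ring look like at the saddle point? The geometry has 1.34 Å for C9-H2 and 2.28 Å for C5-C4 and 1.28 Å for N2-H2 at the transition state. For anything beyond distances you need a definition: the bond orders are of Wiberg's kind, in the IAO basis and the charges are IAO charges, at B3LYP-D3(BJ)/def2-SVP on the data set's geometries. How much of each bond is there? The calculation gives C9-H2 with a bond order of 0.45 at the transition state, N2-H2 with a bond order of 0.46 and C5-C4 with a bond order of 0.29. On the two new bonds, the bond order of C9-H2 at the transition state, 0.45, is larger than that of C5-C4, 0.29.

How far has the whole set of made and unmade bonds come? The calculation says that the three forming and breaking bonds have made 42% of their change in bond order on average at the transition state. What kind of transition state is that? By the calculation, this is a central transition state.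

Now the energies. How high is the climb? The calculation gives a 27.2 kcal/mol barrier in electronic energy at B3LYP-D3/TZVP in the gas phase (above the separate reactants, each as the data set optimised it on its own). Where does the product stand? The calculation gives a -38.5 kcal/mol reaction energy in electronic energy at B3LYP-D3/TZVP in the gas phase (between the molecules of the two sides, each as the data set optimised it on its own). And the way back? For that direction the calculation gives a 65.7 kcal/mol reverse barrier in electronic energy at B3LYP-D3/TZVP in the gas phase (above the product as the data set optimised it on its own).

The answer: a barrier of 27.2 kcal/mol in electronic energy at B3LYP-D3/TZVP in the gas phase (above the separate reactants, each as the data set optimised it on its own); a central transition state.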